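Look at the reaction as drawn, `CC(C)O[C:9]1=[CH:8][CH2:5][S:1](=O)(=O)[CH2:6]1>>CC(C)O[C:9]([CH:8]=[CH2:5])=[CH2:6].O=[S:1]=O`. What sits at the reacting atoms? S1 carries two oxygens and has the methylene carbons C5 and C6 as its ring neighbours, while the isopropoxy group stands on C9, the neighbour of C6, and C8 carries one hydrogen. The step drawn here, read from left to right, is a cheletropic loss of sulfur dioxide from a 3-sulfolene to a diene.

What do you have on the left? That is `CC(C)O[C:9]1=[CH:8][CH2:5][S:1](=O)(=O)[CH2:6]1`, a five-membered ring of one sulfur and four carbons. Its one carbon-carbon double bond joins C8 and C9, and C8 is bonded to C5. And on the right? You find two molecules: the open-chain diene `C=CC(=C)OC(C)C` and sulfur dioxide, `O=S=O`.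

Which bonds are gone? C5-S1 and C6-S1 break, and S1 departs with its two oxygens. Which bonds are new? No new pair of atoms is joined. C5-C8 rises to a double bond, C9-C6 rises to a double bond, and C8-C9 drops to a single bond. Where does the isopropoxy group stand in the diene? C5 and C6 are the methylene ends of the chain, and the group is on the inner carbon C9.

Reaction energies are differences between the separate, relaxed molecules of the two sides; the geometries come from B3LYP-D3(BJ)/def2-SVP and stay the same at both levels; the comparison is of electronic energies in the gas phase. At B3LYP-D3(BJ)/def2-SVP this step's reaction energy is 6.8 kcal/mol; at ωB97M-V/def2-TZVP it is 17.3 kcal/mol: the reaction energy shifts by +10.5 kcal/mol. In this class, with 493 steps counted, the median shift is +8.8 kcal/mol, with eight of ten between +7.6 kcal/mol and +10.1 kcal/mol; this step is among those counted and lies over that span. Given a further step of the class, the reaction energy at ωB97M-V/def2-TZVP is estimated as the one at B3LYP-D3(BJ)/def2-SVP plus 8.8 kcal/mol, give or take 1.3 kcal/mol (how far the span above reaches from its median); such a margin covers the move from one level to the other and says nothing of the error left at the second. Applied to this step, the rule turns 6.8 kcal/mol into 15.6 kcal/mol (plus 8.8 kcal/mol), against 17.3 kcal/mol at ωB97M-V/def2-TZVP; the difference, 1.7 kcal/mol, is outside the margin.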